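Read as drawn, the diene `Cl/[CH:6]=[CH:2]\[CH:4]=[CH2:8]` carries a chlorine on C6, one of its two termini, while the other terminus, C8, is an unsubstituted methylene end. The inner carbons C2 and C4 bear only hydrogen. The partner `O=C/[CH:9]=[CH:3]/Cl` has its reacting double bond between C9 and C3: the aldehyde group sits on C9 and a chlorine on C3. In the product `O=C[C@H:9]1[C@H:6](Cl)[CH:2]=[CH:4][CH2:8][C@@H:3]1Cl` a six-membered carbocycle appears, with the aldehyde-bearing carbon flanked on either side by a chlorine-bearing carbon.

The connectivity fixes the bond changes. C8-C3 forms and C6-C9 forms, so the chlorinated terminus of the diene is joined to the carbon that holds the aldehyde group, and the methylene end to the chlorinated carbon of the partner. C8-C4 drops to a single bond, C2-C6 drops to a single bond, and C3-C9 drops to a single bond, while C4-C2 rises to a double bond. At the saddle point the reacting atoms form a ring of six atoms, the diene is s-cis, and the approach is endo.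

All stationary points, that is the saddle point and the minima on both sides, were optimised at B3LYP-D3(BJ)/def2-SVP; every other level enters as a single point on those structures. Two questions are then open. How high is the barrier of this step, and how exchangeable is that number among the levels applied to it? What does the reaction energy come to in each case?

On conventions, what follows is electronic energy at B3LYP-D3(BJ)/def2-SVP in the gas phase wherever nothing else is named, with each barrier counted from the separated molecules. For the geometry's own level the optimised structures yield a barrier of 16.5 kcal/mol in electronic energy above the separated molecules at B3LYP-D3(BJ)/def2-SVP in the gas phase. The accompanying thermochemistry is a reaction energy of -43.6 kcal/mol in electronic energy between the separate, relaxed molecules of the two sides at B3LYP-D3(BJ)/def2-SVP in the gas phase.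

The basis set is exchanged next, with the rest of the name kept. The single points give a barrier of 17.1 kcal/mol in electronic energy above the separated molecules at B3LYP-D3(BJ)/6-31G(d)//B3LYP-D3(BJ)/def2-SVP in the gas phase. Against the reference, going from B3LYP-D3(BJ)/def2-SVP to B3LYP-D3(BJ)/6-31G(d)//B3LYP-D3(BJ)/def2-SVP, in electronic energy in the gas phase, moves the barrier, counted from the separated molecules, by 0.6 kcal/mol, which counts as about the same. For the two sides of the equation one finds a reaction energy of -44.3 kcal/mol in electronic energy between the separate, relaxed molecules of the two sides at B3LYP-D3(BJ)/6-31G(d)//B3LYP-D3(BJ)/def2-SVP in the gas phase.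

The third level keeps the original basis set. Here the calculation finds a barrier of 14.7 kcal/mol in electronic energy above the separated molecules at PBE0-D3(BJ)/def2-SVP//B3LYP-D3(BJ)/def2-SVP in the gas phase, and going from B3LYP-D3(BJ)/def2-SVP to PBE0-D3(BJ)/def2-SVP//B3LYP-D3(BJ)/def2-SVP, in electronic energy in the gas phase, lowers the barrier, counted from the separated molecules, by 1.7 kcal/mol. It is paired with a reaction energy of -52.8 kcal/mol in electronic energy between the separate, relaxed molecules of the two sides at PBE0-D3(BJ)/def2-SVP//B3LYP-D3(BJ)/def2-SVP in the gas phase.

The fourth level differs from the reference in both parts of its name. The product side is placed by a reaction energy of -46.8 kcal/mol in electronic energy between the separate, relaxed molecules of the two sides at ωB97X-D/6-311+G(d,p)//B3LYP-D3(BJ)/def2-SVP in the gas phase. The saddle point comes out with a barrier of 24.0 kcal/mol in electronic energy above the separated molecules at ωB97X-D/6-311+G(d,p)//B3LYP-D3(BJ)/def2-SVP in the gas phase. Set beside the reference value, going from B3LYP-D3(BJ)/def2-SVP to ωB97X-D/6-311+G(d,p)//B3LYP-D3(BJ)/def2-SVP, in electronic energy in the gas phase, raises the barrier, counted from the separated molecules, by 7.5 kcal/mol.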